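I begin at the reactant end of the path, with every bond as the left side draws it. Here is the reaction: `Clc1ccc([CH:3]=[N+:6]=[N-:5])cc1.FC(F)(F)C[C:7]#[CH:8]>>FC(F)(F)C[C:7]1=[CH:8][N:5]=[N:6][C@H:3]1c1ccc(Cl)cc1`. As drawn, from left to right, this step is a 1,3-dipolar cycloaddition of a diazo compound to an alkyne.

I read the left side atom by atom. C3 carries one hydrogen and a benzene ring, and that ring has a chlorine para to C3. C3 is double-bonded to N6, and N6 is double-bonded to the end nitrogen, N5. N6 carries the positive formal charge and N5 the negative one. The other molecule is a terminal alkyne. C8 carries one hydrogen. C7 carries a methylene group, and that methylene carries the trifluoromethyl group. C7-C8 is drawn as a triple bond.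

Now the right side. C3 is bonded to C7, and N5 is bonded to C8. So the ring holds C3, C7, C8, N5 and N6, five atoms. In that ring, N6 sits between N5 and C3, and C8 sits between N5 and C7. The chlorinated benzene ring hangs on C3, and the methylene group stays on C7. The formal charges are gone on the right. Two bonds form: C3-C7 and N5-C8. C3-N6 drops to a single bond. C7-C8 is drawn double in the ring. I commit to that bookkeeping and turn to the numbers.

Two conventions come in now, and I hold to them. Here the level is B3LYP-D3(BJ)/def2-SVP in the gas phase, energies are told in electronic energy and a barrier is measured from the complex of the two partners, save where something else is named. Bond orders are Wiberg bond orders in the IAO basis and charges are IAO charges.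

I walk the path from the reactant end and watch two gaps: C3 to C7, and N5 to C8. The point at 24% of the stretch of the path in which the bonds change has an electronic energy at B3LYP-D3(BJ)/def2-SVP in the gas phase of 17.9 kcal/mol above the complex of the two partners, with 2.39 Å for C3-C7 (bond order 0.19), 2.33 Å for N5-C8 (0.19).

With those same atoms in view, where does the transition state lie? The transition state lies at 33% of the stretch of the path in which the bonds change.

How high is the barrier to joining C3 to C7 and N5 to C8? The calculation gives a 19.0 kcal/mol barrier at B3LYP-D3(BJ)/def2-SVP in the gas phase, in electronic energy, above the complex of the two partners. Beside it stands a 21.9 kcal/mol barrier at ωB97M-V/def2-TZVP//B3LYP-D3(BJ)/def2-SVP in the gas phase, in electronic energy, above the complex of the two partners.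

How far have C3-C7 and N5-C8 come at that transition state? At the transition state the two forming bonds stand, on average, at 27% of their change in bond order; under 40% counts as early and over 60% as late, so it is early; the per cent of the stretch measures something else, the place on the way.

Along the path the bonds change in one stage.

I stop once more at C3-C7 and N5-C8, beyond the transition state. The point at 77% of the stretch of the path in which the bonds change has an electronic energy at B3LYP-D3(BJ)/def2-SVP in the gas phase of 12.2 kcal/mol below the complex of the two partners, with 1.76 Å for C3-C7 (bond order 0.84), 1.81 Å for N5-C8 (0.82).

From the point at 77% of that stretch the energy has 30.8 kcal/mol yet to fall to the minimum at the product end of the path.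

The step has a reaction energy of -43.0 kcal/mol at B3LYP-D3(BJ)/def2-SVP in the gas phase, in electronic energy, between the minima at the two ends of the path.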